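`C=C/[CH:2]=[CH:8]\[CH:3]=[CH:1]/[CH2:6]N1CCCC1`

You keep saying "the barrier" of this reaction, but which number do you actually mean?

A fair question, since one saddle point can be quoted as several different numbers, all of them correct. Begin with H6-C6 and H6-C2, and look at what the drawn reaction does to each: `C=C/[CH:2]=[CH:8]\[CH:3]=[CH:1]/[CH2:6]N1CCCC1>>C=C[CH2:2]/[CH:8]=[CH:3]\[CH:1]=[CH:6]\N1CCCC1`. H6-C6 breaks and H6-C2 forms. Between C6 and C2 run C1, C3 and C8. Read the drawing along that chain. C6-C1 rises to a double bond and C3-C8 rises to a double bond. C1-C3 drops to a single bond and C8-C2 drops to a single bond. Both structures hold three carbon-carbon double bonds. C6 starts as a methylene joined to the nitrogen of the five-membered ring, and in the product it is a doubly bonded carbon on that same nitrogen. C2 starts as a doubly bonded carbon and ends as a methylene beside the vinyl group.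

As drawn, from left to right, this step is a [1,5]-sigmatropic hydrogen shift.

Three questions are now open. How high does the saddle point between these two structures lie? From where is that height counted? How does the number respond when the level of theory is changed?

Let us settle the convention: what follows is electronic energy at ωB97M-V/def2-TZVP on geometries from B3LYP-D3(BJ)/def2-SVP in the gas phase, with each barrier counted from the reactant at its lowest located minimum, wherever nothing else is named. This step then has a barrier that comes to 37.1 kcal/mol in electronic energy above the reactant at its lowest located minimum at ωB97M-V/def2-TZVP//B3LYP-D3(BJ)/def2-SVP in the gas phase.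

Now the starting point. One molecule reacts here, with no partner to be separated from. The path has a minimum at its reactant end, and that minimum is a starting point of its own. Measured from there, the same saddle point carries a barrier that comes to 32.5 kcal/mol in electronic energy above the minimum at the reactant end of the path at ωB97M-V/def2-TZVP//B3LYP-D3(BJ)/def2-SVP in the gas phase.

Next, hold the structures as they are and change only the way the energy is evaluated. What does each level give?

The barrier in electronic energy above the reactant at its lowest located minimum in the gas phase, always with the saddle point and the minima on both sides as optimised at B3LYP-D3(BJ)/def2-SVP, comes to 33.1 kcal/mol at B3LYP-D3(BJ)/def2-SVP, 34.6 kcal/mol at B3LYP-D3(BJ)/def2-TZVP, 32.0 kcal/mol at PBE0-D3(BJ)/def2-TZVP and 37.1 kcal/mol at ωB97M-V/def2-TZVP.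

Two of these can also be read as shifts against the level that supplied the geometries. From B3LYP-D3(BJ)/def2-SVP to B3LYP-D3(BJ)/def2-TZVP//B3LYP-D3(BJ)/def2-SVP the barrier, counted from the reactant at its lowest located minimum, rises by 1.5 kcal/mol; both barriers are in electronic energy in the gas phase. The other comparison runs the opposite way: from B3LYP-D3(BJ)/def2-SVP to PBE0-D3(BJ)/def2-TZVP//B3LYP-D3(BJ)/def2-SVP the barrier, counted from the reactant at its lowest located minimum, falls by 1.1 kcal/mol; both barriers are in electronic energy in the gas phase.

That leaves the question of where the step leads.

The step has a reaction energy of -8.2 kcal/mol in electronic energy between the minima at the two ends of the path at ωB97M-V/def2-TZVP//B3LYP-D3(BJ)/def2-SVP in the gas phase.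

It also has a reaction energy of -10.1 kcal/mol in electronic energy between the minima at the two ends of the path at B3LYP-D3(BJ)/def2-SVP in the gas phase.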